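The reactant `COC(=O)[C:5]1=[C:1](c2cccc(Cl)c2)[CH2:6][C:9](=[O:3])[CH2:7]1` is a cyclic ketone of five ring atoms, and its ring double bond carries a chlorophenyl group at one end and a methyl ester group at the other. The chlorophenyl group stands on C1 and the ester group on C5. C6 is the methylene next to C1, and C7 is the methylene next to C5. Both methylenes are bonded to the carbonyl carbon C9, which carries O3. The reacting atoms therefore include every ring atom, while both substituents sit on the ring carbons that stay bonded to each other.

The step as drawn is `COC(=O)[C:5]1=[C:1](c2cccc(Cl)c2)[CH2:6][C:9](=[O:3])[CH2:7]1>>COC(=O)[C:5]([C:1](c1cccc(Cl)c1)=[CH2:6])=[CH2:7].[C-:9]#[O+:3]`. As drawn, from left to right, this step is a cheletropic loss of carbon monoxide from a cyclic ketone to a diene. C6-C9 and C7-C9 break. C6-C1 rises to a double bond, as does C5-C7, and C1-C5 drops to a single bond. The drawn product shows C9-O3 as a triple bond. In the diene, the chlorophenyl group remains on C1 and the ester group on C5, with C6 and C7 as the two methylene ends.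

From the structures alone, the forecaster reasoned that breaking two carbon-carbon single bonds would be paid back only in part by the new pi bonds and the strengthening carbon-oxygen bond. It reasoned that the aryl group and the ester group would extend the conjugation of the diene and trim the barrier somewhat. The forecaster pictured the carbonyl carbon leaving on a nonlinear course. It expected C6-C9, on the side of the aryl group, to stretch ahead of C7-C9. The step should still run as a single concerted stage through one transition state. The forecaster expected that transition state to stand roughly midway between reactant and product, with both bonds lengthened and the fragments still unseparated.

The path itself can now be followed. Energies are given in electronic energy at B3LYP-D3(BJ)/def2-SVP in the gas phase, unless something else is named, and a barrier is counted from the minimum at the reactant end of the path. By bond order is meant the Wiberg bond order in the IAO basis, by charge the IAO charge. The two ring bonds to the carbonyl carbon C9 are the ones to watch, and at 1% of the stretch of the path in which the bonds change the electronic energy at B3LYP-D3(BJ)/def2-SVP in the gas phase is 17.3 kcal/mol above the minimum at the reactant end of the path, with C6-C9 at 1.59 Å (bond order 0.90), C7-C9 at 1.56 Å (0.92).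

Do the two bonds change together or one after the other? C6-C9 reaches half of its change at 45% of the stretch of the path in which the bonds change, and C7-C9 reaches half of its change at 49% of that stretch. The blind forecast that C6-C9 would change before C7-C9 along the path stays open: the calculation does not settle it. Regarding the overall course of the step, the forecast that the path would run in one stage holds: the path runs in one stage.

Where on the path does the saddle point sit? The transition state comes at 53% of the stretch of the path in which the bonds change. The blind forecast that the transition state would be central holds: judged by how far the bond changes have come, the transition state is central.

How high is that saddle point? The climb comes out as a barrier in electronic energy above the minimum at the reactant end of the path at B3LYP-D3(BJ)/def2-SVP in the gas phase that comes to 55.5 kcal/mol. Beside it stands a barrier in electronic energy above the minimum at the reactant end of the path at ωB97M-V/def2-TZVP//B3LYP-D3(BJ)/def2-SVP in the gas phase that comes to 56.3 kcal/mol. For the height of the climb, the blind forecast of 49.0 kcal/mol for the barrier in electronic energy above the minimum at the reactant end of the path at B3LYP-D3(BJ)/def2-SVP in the gas phase lies 6.5 kcal/mol under the calculated value.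

What remains to look at is how the two bonds to C9 stand at the saddle point. At 53% of the stretch of the path in which the bonds change the electronic energy at B3LYP-D3(BJ)/def2-SVP in the gas phase is 55.5 kcal/mol above the minimum at the reactant end of the path, with C6-C9 at 2.19 Å (bond order 0.36), C7-C9 at 2.09 Å (0.42). The point at 53% of that stretch is not the path's end: its energy stands 25.9 kcal/mol above the minimum at the product end of the path. The step carries a 29.6 kcal/mol reaction energy in electronic energy between the minima at the two ends of the path at B3LYP-D3(BJ)/def2-SVP in the gas phase. For steps of this kind the more reliable ωB97M-V/def2-TZVP puts the reaction energy about 4 kcal/mol lower than B3LYP-D3(BJ)/def2-SVP does, which would make it about +26 kcal/mol for this step.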